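Here is the compound: `O=C(OCC)[C@](C)([CH2:7][CH:3]1[CH2:2][CH2:5][O:4][CH2:1][CH2:6]1)c1n2ncc(c2ncc1)-c1ccc(cc1)Cl`. Start at the ethyl ester. Its carbonyl carbon sits on a fully substituted stereocentre that also carries a methyl group and a fused aromatic pair of pyrazole and pyrimidine rings, with a para-chlorophenyl group on the pyrazole side. The remaining bond from that centre goes to the methylene C7, and C7 leads to C3 of a saturated ring: C3-C2-C5-O4-C1-C6, closed by the bond from C6 back to C3. What happens here is a tetrahydropyran ring leaving its chair. C3 is the only ring atom with a substituent, and the whole rest of the molecule hangs from it through C7. A neural network potential named OrbMol v2 gave the coordinates and energies. The drawing leaves some things open. Does C7 point axial or equatorial at the start? Which shapes does the ring move between? How far does it pucker along the way? What does the step cost? C7 on C3 is axial in the starting chair. The path starts from this chair, which need not be the lower one. The ring starts as a chair and ends as a twist-boat. The ring's puckering amplitude goes from 0.56 Å in the chair to 0.56 Å at the saddle and to 0.76 Å in the twist-boat. The potential approximates ωB97M-V in def2-TZVPD. Now the energies, read along the path. Counting starts at the starting form, with gas-phase electronic energy. Climbing out of the chair takes a 9.4 kcal/mol barrier. The path was followed from one initial conformer. The step ends 4.8 kcal/mol above its start. That leaves a barrier of 4.6 kcal/mol for the way back. The inverted chair lies beyond this step and was not computed.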